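Notes on the sulfine step, for later. The forecaster saw the two structures, the bonds that change, the level, the medium and the question. It saw no number from the calculation.

The reaction as drawn: `Fc1ccc(/[CH:2]=[S+:8]/[O-:4])cc1.CS[CH:3]=[CH2:6]>>CS[C@@H:3]1[C@@H:2](c2ccc(F)cc2)[S:8][O:4][CH2:6]1`. The step drawn here, read from left to right, is a 1,3-dipolar cycloaddition of a sulfine (a thiocarbonyl oxide) to an alkene. Partner A is `[O-:4]/[S+:8]=[CH:2]/c1ccc(F)cc1`, which bears C2, O4 and S8, and partner B is `[CH2:6]=[CH:3]SC`, which bears C3 and C6.

Reading the labels first. C2 carries the fluorophenyl ring and is double-bonded to S8, and S8 carries O4. C3 carries the methylthio group and is double-bonded to C6. In the product C2 is joined to C3 and O4 to C6, so a five-membered ring closes through C2, S8, O4, C6 and C3. C2-C3 and O4-C6 are the two new bonds.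

Now the reasoning from the structures alone. The forecaster reasoned that the methylthio group would make C6 the nucleophilic end of partner B. The forecaster reasoned that O4 would be the nucleophilic end of partner A and that C2 would be its electrophilic end. The forecaster judged that the drawn joining would be the less favourable matching of ends, so it expected a barrier above that of a well-matched pair. It reasoned that a reactive dipole would still keep that barrier in check. The forecaster expected O4-C6 to be the more advanced bond at the saddle point. Oxygen should go for the terminal carbon, and the methylthio group should hold any positive charge at C3. The forecaster expected C2-C3 to lag because it would link two substituted carbons. O4-C6 should therefore be fairly short at the saddle point, and C2-C3 should be long. The forecaster concluded that one substantially formed bond would make the transition state central.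

Now the calculation, starting with geometry. The optimised saddle point has C2-C3 measuring 2.31 Å at the transition state. The forecast of 2.45 Å for C2-C3 came out 0.14 Å too long, which counts as a hit. The same structure has O4-C6 measuring 1.99 Å. The forecast of 2.05 Å for O4-C6 came out 0.06 Å too long, which counts as a hit. For scale, the finished ring has C2-C3 measuring 1.56 Å at the product end of the path and O4-C6 measuring 1.42 Å.

Bond orders next: by bond order is meant the Wiberg bond order in the IAO basis, by charge the IAO charge, at B3LYP-D3(BJ)/def2-SVP. The computed structure carries C2-C3 with a bond order of 0.34 at the transition state and O4-C6 with a bond order of 0.42. Around the ring it also carries C2-S8 with a bond order of 1.26, C3-C6 with a bond order of 1.46 and O4-S8 with a bond order of 1.09. Now the progress of the two new bonds. C2-C3 has made 35% of its change in bond order, and O4-C6 has made 43% of its change in bond order. On average the two forming bonds stand at 39% of their change in bond order, with a synchronicity of 0.89 at the transition state. On the look of the saddle point, the blind forecast that the transition state would be central does not hold: the saddle point is early.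

A glance at the frontier orbitals of the two partners before any energies. The gap from the HOMO of partner A to the LUMO of partner B at B3LYP-D3(BJ)/def2-SVP, 6.5 eV, is larger than the gap from the HOMO of partner B to the LUMO of partner A at B3LYP-D3(BJ)/def2-SVP, 3.2 eV.

Energies now. What follows is enthalpy at M06-2X/def2-TZVP on geometries from B3LYP-D3(BJ)/def2-SVP in the gas phase wherever nothing else is named, with each barrier counted from the complex of the two partners. Then the cost of bending each partner into its saddle-point geometry. The electronic distortion energy of partner A at B3LYP-D3(BJ)/def2-SVP in the gas phase, 13.7 kcal/mol, is larger than that of partner B, 8.9 kcal/mol. Opposite that entry the calculation sets an electronic interaction energy of -13.2 kcal/mol between the two distorted partners at the transition state at B3LYP-D3(BJ)/def2-SVP in the gas phase. The path has a single stage. Between its two ends the step carries a -22.9 kcal/mol reaction energy in enthalpy between the minima at the two ends of the path at M06-2X/def2-TZVP//B3LYP-D3(BJ)/def2-SVP in the gas phase.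

Last come the functionals, side by side. On the geometries optimised at B3LYP-D3(BJ)/def2-SVP, the saddle point's and those of the minima on both sides, the barrier in enthalpy above the complex of the two partners in the gas phase comes to 19.7 kcal/mol at B3LYP-D3(BJ)/def2-SVP, 18.7 kcal/mol at B3LYP-D3(BJ)/6-31G(d), 27.5 kcal/mol at ωB97M-V/def2-TZVP, 23.4 kcal/mol at ωB97X-D/def2-SVP and 27.3 kcal/mol at M06-2X/def2-TZVP. The blind forecast of 17.0 kcal/mol for the barrier in enthalpy above the complex of the two partners at M06-2X/def2-TZVP//B3LYP-D3(BJ)/def2-SVP in the gas phase came out 10.3 kcal/mol too low. The transition state computed for this step is the exo one.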